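`C[C:5]#[N+:6][S-:8].CC(C)(C)[C:7]#[CH:3]`

Start with the groups: a methyl group sits on C5 and a tert-butyl group on C7, as you can read here: `C[C:5]#[N+:6][S-:8].CC(C)(C)[C:7]#[CH:3]>>CC(C)(C)[c:7]1[c:5](C)[n:6][s:8][cH:3]1`. The step drawn here, read from left to right, is a 1,3-dipolar cycloaddition of a nitrile sulfide to an alkyne.

What do you have on the left? The nitrile sulfide is a three-atom chain with C5 and S8 at its ends and N6 in the middle. C5-N6 is drawn as a triple bond, N6 carries a formal plus charge and S8 a formal minus charge. The alkyne joins C7 and C3 by a triple bond, with the tert-butyl group on C7 and a hydrogen on C3, which makes it a terminal alkyne. And on the right? You have one neutral molecule, a five-membered ring with a nitrogen and a sulfur as neighbours. Which bonds are new? Two bonds form: C5-C7 is a new bond between the carbon carrying the methyl group and the carbon carrying the tert-butyl group, and S8-C3 is a new bond between the sulfur and the alkyne carbon carrying the hydrogen. Which are gone? No bond breaks outright. In one Kekulé drawing of the ring, C5-N6 drops to a double bond, and C7-C3 drops to a double bond as well.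

The class is one in which two molecules become one; both reaction energies are taken between the separate, relaxed molecules of the two sides, the reactant side's energy being taken off the product side's; everything here is at B3LYP-D3(BJ)/def2-SVP in the gas phase, the geometries and harmonic frequencies too. A correction of +4.8 kcal/mol leads from this step's reaction energy of -76.7 kcal/mol in electronic energy to -71.9 kcal/mol with zero-point energy. Every vibration keeps some energy even at absolute zero, its zero-point energy; where two molecules join, part of their translation and rotation turns into new vibrations, which add to the product side's zero-point energy. Over all 22,029 computed steps in which two molecules become one, whatever their class, none larger than 28 non-hydrogen atoms, the corrections centre on a median of +4.5 kcal/mol, with four in five between +3.4 kcal/mol and +5.6 kcal/mol; where no class is known, add 4.5 kcal/mol to the electronic reaction energy and keep a margin of 1.1 kcal/mol. That count is mostly of cycloadditions, though, and a whole class of any kind can lie outside its margin. In this class by itself 396 steps are counted: a median correction of +4.1 kcal/mol, with four in five from +3.6 kcal/mol to +4.8 kcal/mol; this step lies at the upper end of that range. For a further step of the class: add 4.1 kcal/mol to its electronic reaction energy to obtain the one with zero-point energy; margin 0.7 kcal/mol, as far as that range reaches from the median; the margins told here describe the correction's spread, not the reaction energy's accuracy. For this step the count of molecules alone leads to -72.2 kcal/mol, the calculation to -71.9 kcal/mol: a gap of 0.3 kcal/mol, inside the count's margin of 1.1 kcal/mol. By the class's rule the estimate is -76.7 kcal/mol plus 4.1 kcal/mol, or -72.6 kcal/mol: a gap of 0.7 kcal/mol to the computed -71.9 kcal/mol, inside that rule's margin of 0.7 kcal/mol; the nearer estimate is the coarser one.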